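Bonds to make and break in `O=[c:7]1[o:8][c:2](-c2ccccc2)[n:9][n:3]1-c1cc(F)cc(F)c1>>O=[C:7]=[O:8].Fc1cc(F)cc([N-:3][N+:9]#[C:2]c2ccccc2)c1`: C2-O8 and N3-C7 both break, and the drawing has none that forms. The reactant is one neutral molecule built on a five-membered ring, with the atoms running C7, O8, C2, N9, N3 and back to C7. The ring holds one oxygen and two nitrogens, and N9 and N3 are directly bonded to each other. C7 is a carbonyl carbon: besides its two ring neighbours it carries an exocyclic oxygen, unlabelled in the drawing. C2 stands between O8 and N9 and carries a plain phenyl group. N3 carries the other aryl group, a phenyl ring with two fluorines, each meta to the ring carbon bonded to N3. N9 has no substituent; its only neighbours are C2 and N3. The two cuts take the ring apart into two molecules. One is carbon dioxide, made of C7, O8 and the exocyclic oxygen, in which C7-O8 rises to a double bond. The other is an open chain in which C2 and N9 share a triple bond, with a formal positive charge on N9 and a formal negative charge on N3.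

For this reaction's class there is a card (the numbers of one class's reactions, counted together), made from 33 reactions that we computed ourselves; as drawn, each is a loss of carbon dioxide from a 1,3,4-oxadiazol-2(3H)-one to a nitrile imine; without exception they start from a 1,3,4-oxadiazol-2(3H)-one with a methyl, phenyl or pentafluorophenyl group at position 5 and a carbon-bound group on the nitrogen at position 3. Electronic energies throughout, at ωB97M-V/def2-TZVP//B3LYP-D3(BJ)/def2-SVP in the gas phase; barriers are measured from the minimum at the reactant end of the path. Eight of ten barriers of the card lie between 57.3 kcal/mol and 60.1 kcal/mol; the median is 59.2 kcal/mol. Tried on its own members, each left out in turn, the median of the others misses the calculated barrier by 0.9 kcal/mol on the mean; 88% of these estimates lie within two kcal/mol. The card's estimate for this reaction, made without it, comes to 59.1 kcal/mol. For this reaction the calculation gives a barrier of 59.6 kcal/mol. The range of eight in ten of the card's barriers has this one inside it. The estimate came out 0.5 kcal/mol too low, a miss smaller than the card's mean error of 0.9 kcal/mol. At the saddle point, C2-O8 spans 2.27 Å to 2.46 Å over the card's middle eight tenths, is estimated at 2.30 Å and calculated at 2.29 Å; N3-C7 spans 1.66 Å to 1.78 Å over the card's middle eight tenths, is estimated at 1.76 Å and calculated at 1.78 Å.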